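Which bonds have to be made and broken, and between which labelled atoms, in the step `C[Si](C)(C)c1cccc[c:4]1-[c:2]1[n:8][o:9][c:5](=O)[o:7]1>>C[Si](C)(C)c1cccc[c:4]1[N:8]=[C:2]=[O:7].O=[C:5]=[O:9]`? The step drawn here, read from left to right, is a loss of carbon dioxide from a dioxazolone to an isocyanate (the Lossen type).

C4-N8 has to be made, and C4-C2, N8-O9 and C5-O7 have to be broken: one bond forms and three break. The reactant is a benzene ring with two groups on neighbouring carbons. One is a trimethylsilyl group, whose silicon bears three methyl groups and is attached to the ring carbon next to C4. The other is the dioxazolone, a five-membered ring that runs C2, N8, O9, C5, O7 and back to C2. The benzene carbon C4 bears no hydrogen and is joined to this ring through C4-C2. Within the heterocycle, C2 is bonded to N8 and O7, besides its link to the benzene ring. N8 bears no group outside the ring and is bonded to O9. C5 stands between the two ring oxygens O9 and O7 and bears a carbonyl oxygen outside the ring. No hydrogen sits on any of the five ring atoms.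

In the products the heterocycle is gone. C4-N8 is the new bond, and the benzene carbon C4 now bears N8 in place of C2. C2-O7 rises to a double bond, and C2 now bears N8 and O7 alone, the isocyanate group. O9-C5 rises to a double bond, and C5 leaves as carbon dioxide with O9 and the former carbonyl oxygen. The trimethylsilyl group stays on its carbon.

Electronic energies in the gas phase, barriers from the reactant at its lowest located minimum; both levels on geometries from B3LYP-D3(BJ)/def2-SVP. At B3LYP-D3(BJ)/def2-SVP this step's barrier is 37.7 kcal/mol, at B3LYP-D3(BJ)/def2-TZVP 33.7 kcal/mol: a move by -4.0 kcal/mol. For that change the class's median is -3.9 kcal/mol over 132 steps computed alike; eight of ten lie between -4.5 kcal/mol and -3.1 kcal/mol; this step lies inside that span. In eight of ten or more of these steps the class's median, added to the barrier at B3LYP-D3(BJ)/def2-SVP, gave the barrier at B3LYP-D3(BJ)/def2-TZVP to within 0.8 kcal/mol: on a next step of the class computed alike allow for that much. On this step itself 37.7 kcal/mol with the median added gives 33.8 kcal/mol, 0.1 kcal/mol from the 33.7 kcal/mol at B3LYP-D3(BJ)/def2-TZVP: within that allowance. B3LYP-D3(BJ)/def2-TZVP puts this step's barrier too low: on the same geometries ωB97M-V/def2-TZVP gives 41.4 kcal/mol.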